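Let us start with what stands on the reacting atoms in `Cc1ccc([C:5]#[N+:8][CH2-:7])cc1.c1coc([C:3]#[N:6])n1>>Cc1ccc([C:5]2=[N:8][CH2:7][N:6]=[C:3]2c2ncco2)cc1`. C5 carries a para-methylphenyl ring and is drawn with a triple bond to N8, which has a formal positive charge. C7, a methylene end with a formal negative charge, hangs on N8. In the other molecule the cyano carbon C3 sits on the oxazole ring, at the ring carbon between oxygen and nitrogen, and N6 is the open end of the cyano group. Partner A is `[CH2-:7][N+:8]#[C:5]c1ccc(C)cc1`, which bears C5, C7 and N8, and partner B is `[N:6]#[C:3]c1ncco1`, which bears C3 and N6.

As drawn, from left to right, this step is a 1,3-dipolar cycloaddition of a nitrile ylide to a cyano group.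

Two bonds form, C5-C3 and C7-N6, and the product `Cc1ccc([C:5]2=[N:8][CH2:7][N:6]=[C:3]2c2ncco2)cc1` carries a five-membered ring next to the oxazole ring. C3-N6 and C5-N8 are each drawn triple on the left and double on the right. What do the reacting atoms look like at the saddle point? Does the path pass through an intermediate? Which partner gives electrons, and what does it cost to bend each one into shape?

Geometry comes up for discussion now. The optimised saddle point has lengths of 2.23 Å for C5-C3 and 2.42 Å for C7-N6 at the transition state. For comparison, the path ends with C5-C3 at 1.50 Å at the product end of the path and C7-N6 at 1.45 Å.

A word on terms: by bond order is meant the Wiberg bond order in the IAO basis, by charge the IAO charge, at B3LYP-D3(BJ)/def2-SVP. How far has each new bond come? We find a C5-C3 bond order of 0.27 at the transition state and a C7-N6 bond order of 0.21. C5-C3 has made 26% of its change in bond order, and C7-N6 has made 21% of its change in bond order. Set against each other, the two forming bonds show a synchronicity of 0.88 at the transition state. And the old bonds? The same structure has a C3-N6 bond order of 2.56 at the transition state and a C7-N8 bond order of 1.54.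

Where does this place the structure between the two ends? The saddle point is early, and along the path the bonds change in one stage.

Which partner gives electrons? Partner A has given up 0.23 e of charge at the transition state, and partner B has taken up 0.23 e of charge at the transition state.

Now the energies: unless something else is named, barriers are counted from the separated molecules and given in free energy (harmonic, 1 atm), in the gas phase, at ωB97M-V/def2-TZVP//B3LYP-D3(BJ)/def2-SVP. What does the bending cost? The electronic distortion energy of partner B at B3LYP-D3(BJ)/def2-SVP in the gas phase, 8.2 kcal/mol, is smaller than that of partner A, 11.7 kcal/mol. Bringing the two bent partners into contact gives an electronic interaction energy of -18.9 kcal/mol between the two distorted partners at the transition state at B3LYP-D3(BJ)/def2-SVP in the gas phase.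

How high is the barrier? The calculation arrives at a barrier of 16.4 kcal/mol above the separated molecules, in free energy (harmonic, 1 atm) at ωB97M-V/def2-TZVP//B3LYP-D3(BJ)/def2-SVP in the gas phase.

And where does the step end? The computed step ends with a -49.3 kcal/mol reaction energy between the separate, relaxed molecules of the two sides, in free energy (harmonic, 1 atm) at ωB97M-V/def2-TZVP//B3LYP-D3(BJ)/def2-SVP in the gas phase.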